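`CC(=O)[N-:9][N+:1](C)=[CH2:5].Cl[C:4]#[CH:7]`

Take C5-C4 and N9-C7, the two bonds to be made in `CC(=O)[N-:9][N+:1](C)=[CH2:5].Cl[C:4]#[CH:7]>>CC(=O)[N:9]1[N:1](C)[CH2:5][C:4](Cl)=[CH:7]1`. As drawn, from left to right, this step is a 1,3-dipolar cycloaddition of an azomethine imine to an alkyne. Which drawn bonds change their order? C5-N1 drops to a single bond, and C4-C7 is a triple bond in the alkyne and a double bond in the product. What are the two molecules? The first is a chain of three atoms, N9, N1 and C5: N9 carries a negative formal charge and an acetyl group, N1 carries a positive formal charge and a methyl group, and C5 is a methylene end. The second is a terminal alkyne, with a chlorine atom on C4 and a hydrogen atom on C7. What is new in the product? You now have a five-membered ring of N9, N1, C5, C4 and C7, and both formal charges are gone. C5 is a saturated ring carbon, and C4 and C7 are the ring's two alkene carbons. Electronic energies in the gas phase, barriers from the separated molecules; both levels on geometries from B3LYP-D3(BJ)/def2-SVP. From B3LYP-D3(BJ)/def2-SVP to B3LYP-D3(BJ)/def2-TZVP this step's barrier goes from 6.9 kcal/mol to 9.8 kcal/mol: by +2.9 kcal/mol. That move has a median of +3.3 kcal/mol in its class (54 steps computed alike) and runs from +2.9 kcal/mol to +4.3 kcal/mol in eight of ten: this step lies at the lower edge of that span. For a next step computed alike expect the barrier at B3LYP-D3(BJ)/def2-TZVP within 1.0 kcal/mol of its barrier at B3LYP-D3(BJ)/def2-SVP plus the class's median: in the class itself that held for eight of ten or more of the steps. Left as it stands, this step's 6.9 kcal/mol at B3LYP-D3(BJ)/def2-SVP lies 2.9 kcal/mol from its barrier at B3LYP-D3(BJ)/def2-TZVP; adding the median gives 10.2 kcal/mol and leaves 0.4 kcal/mol: within the allowance. This step belongs to the 54 steps counted.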